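`[BH3-:4][NH3+:5].C/[N:2]=[CH:8]/c1ccco1>>[BH2:4][NH2:5].C[NH:2][CH2:8]c1ccco1`

`[BH3-:4][NH3+:5].C/[CH:8]=[N:2]/C>>[BH2:4][NH2:5].C[CH2:8][NH:2]C`

One class holds both reactions shown: taken from left to right as drawn, either one is a transfer of two hydrogens from an amine borane to an imine.

The single change between the two structures is the group on C8: a 2-furyl ring in the 2-furyl member, a methyl group in the methyl member. On the left-hand side of both members stand the amine borane, with B4 bonded to N5, H4 on B4 and H5 on N5, and an imine with a double bond between C8 and N2. On the right-hand side stand an amine and a neutral molecule in which B4 and N5 carry two hydrogens each. That side has two new bonds, H5-N2 and H4-C8, while H5-N5 and B4-H4 are lost. C8-N2 drops to a single bond. The changed group sits directly on C8, an atom whose bonds change, on both sides of each reaction. On the left-hand side, C8 bears the group, one hydrogen and the double bond to N2; on the right-hand side, it bears the group, that hydrogen, H4 and the single bond to N2. The attached carbon of either group is two bonds from N2. In the 2-furyl member, that carbon belongs to a five-membered ring and is next to the ring oxygen; the other ring atoms stand further off from C8.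

Two reaction energies within 1.0 kcal/mol of each other are too close to call; otherwise the more negative one is named as the lower; gas phase and electronic energy are common to the four reaction energies; for both members the reaction energy is taken between the separate, relaxed molecules of the two sides, right-hand side less left-hand side; structures are not part of the comparison: reactants and products are those optimised at B3LYP-D3(BJ)/def2-SVP for both levels.

Taken at B3LYP/def2-SVP, the reaction energy is -23.1 kcal/mol in the 2-furyl member's case and -26.3 kcal/mol in the methyl member's; the methyl member's reaction energy is the lower of the two, by 3.2 kcal/mol.

At B3LYP-D3(BJ)/def2-SVP the 2-furyl member shows a reaction energy of -24.0 kcal/mol, the methyl member one of -26.5 kcal/mol, so that the methyl member lies 2.5 kcal/mol lower.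

The difference, the methyl member's reaction energy less the 2-furyl member's, is what a formal exchange would cost or give: the methyl member's reaction forwards together with the 2-furyl member's backwards.

The step from B3LYP/def2-SVP to B3LYP-D3(BJ)/def2-SVP changes the reaction energy of the 2-furyl member by -0.9 kcal/mol and that of the methyl member by -0.2 kcal/mol; that takes the difference from -3.2 kcal/mol to -2.5 kcal/mol: a change of 0.7 kcal/mol.

Within the class (152 counted pairs from 126 reactions), signs aside, the median is 0.3 kcal/mol for a reaction energy's shift and 0.2 kcal/mol for a difference's change, and 0.7 kcal/mol bounds the change in eight pairs out of ten; 98 pairs can be ranked at B3LYP/def2-SVP, and at B3LYP-D3(BJ)/def2-SVP the ranking is unchanged in 90, reversed in none and lost, as too close, in 8; the pairs counted for the class include this pair.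

If a further pair from the class is to be judged, estimate the difference at B3LYP-D3(BJ)/def2-SVP by the one at B3LYP/def2-SVP; eight times out of ten the two lie within 0.7 kcal/mol; in 90 of the 98 ranked pairs the lower member stays the same; a difference changes by 0.2 kcal/mol in the median, a reaction energy on its own shifts by 0.3 kcal/mol: more, though not twice as much; what is measured is the change of level, not the error of either level.

This pair's own difference changes by 0.7 kcal/mol between the two settings, within the rule's 0.7 kcal/mol; and the methyl member keeps the lower reaction energy from B3LYP/def2-SVP to B3LYP-D3(BJ)/def2-SVP.

How often such an estimate holds was counted on some computed cases of the class; for further cases it may hold less often.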